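The forecaster thought at once of a back-side displacement in which the ring oxygen is the leaving group. The drawn equation is `CC(C)[O-:2].FC(F)(F)[C@@H]1[CH2:3][O:9]1>>CC(C)[O:2][CH2:3][C@@H](C(F)(F)F)[O-:9]`. An alkoxide oxygen, O2, meets the methylene carbon C3 of a three-membered ring. The O2-C3 bond forms and the C3-O9 bond breaks, and the negative charge ends up on O9, next to the carbon that carries the trifluoromethyl group. For naming, partner A is `CC(C)[O-:2]`, which bears O2, and partner B is `FC(F)(F)[C@@H]1[CH2:3][O:9]1`, which bears C3 and O9.

On the barrier, the forecaster reasoned that a secondary alkoxide would be a somewhat encumbered nucleophile. It reasoned that the polar medium would steady the anion in the complex and so push the barrier up. The forecaster argued that opening of the small ring and an electron-poor carbon would keep the climb moderate, and it guessed a value on that footing. On geometry, the forecaster pictured a forming bond still long and a breaking bond that would have lengthened appreciably. The forecaster concluded that such a pair of lengths would put the transition state at the centre of the path.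

Now to the computed structure, geometry to begin with. The ring bond is the natural reference, and the optimised reactant has C3-O9 at 1.44 Å at the reactant end of the path. At the saddle point the incoming oxygen stands off from the methylene carbon, with O2-C3 at 2.19 Å at the transition state. On that distance, the forecast of 2.00 Å for O2-C3 is 0.19 Å shorter than the calculated value. The ring bond that has to go is found with C3-O9 at 1.72 Å. The forecast of 1.90 Å for C3-O9 is 0.18 Å longer than the calculated value. The line of attack is bent out of straight, with an angle O2-C3-O9 of 161° at the transition state.

How far have the two bonds come by then? A word on bookkeeping is needed here: charges are IAO charges and bond orders are Wiberg bond orders in the IAO basis, at B3LYP-D3(BJ)/ma-def2-SVP (with p functions on hydrogen). Counted that way, O2-C3 has made 25% of its change in bond order at the transition state, and C3-O9 has made 35% of its change in bond order. The average follows from the same bond orders: the two forming and breaking bonds have made 30% of their change in bond order on average. As for where the saddle point lies along the path, the blind forecast that the transition state would be central does not hold: the saddle point is early.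

The charges tell where the negative charge sits. The attacking oxygen starts with a charge of -1.02 e on O2 at the reactant end of the path and carries a charge of -0.86 e on O2 at the transition state. The ring oxygen starts with a charge of -0.44 e on O9 at the reactant end of the path and carries a charge of -0.63 e on O9 at the transition state.

That leaves the energies, and they need a convention: energies are given in free energy (low modes after Grimme, 1 atm) at ωB97M-V/def2-TZVP//B3LYP-D3(BJ)/ma-def2-SVP (with p functions on hydrogen) in a conductor-like polarizable continuum model of methanol, unless something else is named, and a barrier is counted from the complex of the two partners; the geometries were optimised in that medium too. What does it cost to bend each partner into shape? In answer, the electronic distortion energy of partner A at B3LYP-D3(BJ)/ma-def2-SVP (with p functions on hydrogen) in a conductor-like polarizable continuum model of methanol, 0.1 kcal/mol, is smaller than that of partner B, 13.4 kcal/mol. The bookkeeping closes, as the 0.1 kcal/mol of electronic energy to distort partner A, the 13.4 kcal/mol of electronic energy to distort partner B and the electronic interaction energy of -8.2 kcal/mol between them add up to the barrier of 5.3 kcal/mol in electronic energy above the separated molecules at B3LYP-D3(BJ)/ma-def2-SVP (with p functions on hydrogen) in a conductor-like polarizable continuum model of methanol. The step as a whole ends with a reaction energy of -33.4 kcal/mol in free energy (low modes after Grimme, 1 atm) between the minima at the two ends of the path at ωB97M-V/def2-TZVP//B3LYP-D3(BJ)/ma-def2-SVP (with p functions on hydrogen) in a conductor-like polarizable continuum model of methanol. The number a chemist asks for is the climb from the complex, and the calculation finds a barrier in free energy (low modes after Grimme, 1 atm) above the complex of the two partners at ωB97M-V/def2-TZVP//B3LYP-D3(BJ)/ma-def2-SVP (with p functions on hydrogen) in a conductor-like polarizable continuum model of methanol that comes to 9.1 kcal/mol. Against that value, the blind forecast of 18.0 kcal/mol for the barrier in free energy (low modes after Grimme, 1 atm) above the complex of the two partners at ωB97M-V/def2-TZVP//B3LYP-D3(BJ)/ma-def2-SVP (with p functions on hydrogen) in a conductor-like polarizable continuum model of methanol lies 8.9 kcal/mol over the calculated value.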